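Notes to self: one saddle point, several barriers. The reaction as drawn: `[CH:5]#[N+:7][NH-:1].C1CC[C:8](=[O:3])C1>>C1CC[C:8]2(C1)[NH:1][N:7]=[CH:5][O:3]2`. C5 carries one hydrogen and a triple bond to N7. N7 bears the formal plus charge, and its neighbour N1 carries one hydrogen and the formal minus charge. On the other partner, C8 is the carbonyl carbon of a five-membered ring, with a methylene group on each side, and O3 is its oxygen. Two bonds form, C5-O3 and N1-C8, while O3-C8 drops to a single bond and C5-N7 drops to a double bond. The product has a new five-membered ring made of C5, O3, C8, N1 and N7, and this ring shares C8 with the old carbocycle.

As drawn, from left to right, this step is a 1,3-dipolar cycloaddition of a nitrile imine to a carbonyl group.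

What is open: how high is the barrier of this step, and in which kind of energy? Where does the count start? How far apart do the numbers for this one saddle point lie?

Start with the plain convention: what follows is electronic energy at ωB97M-V/def2-TZVP on geometries from B3LYP-D3(BJ)/def2-SVP in the gas phase wherever nothing else is named, with each barrier counted from the separated molecules. The saddle point of this step carries a 10.3 kcal/mol barrier in electronic energy above the separated molecules at ωB97M-V/def2-TZVP//B3LYP-D3(BJ)/def2-SVP in the gas phase.

Next, the kinds of energy, one at a time. Zero-point energy is the vibrational energy that a molecule keeps even in its lowest quantum state. With that term included, the step has an 11.8 kcal/mol barrier in electronic energy with zero-point energy above the separated molecules at ωB97M-V/def2-TZVP//B3LYP-D3(BJ)/def2-SVP in the gas phase. Enthalpy comes next, as an 11.2 kcal/mol barrier in enthalpy above the separated molecules at ωB97M-V/def2-TZVP//B3LYP-D3(BJ)/def2-SVP in the gas phase. The harmonic treatment brings free energy in, with a 22.8 kcal/mol barrier in free energy (harmonic, 1 atm) above the separated molecules at ωB97M-V/def2-TZVP//B3LYP-D3(BJ)/def2-SVP in the gas phase. Treating the low modes after Grimme gives a 23.3 kcal/mol barrier in free energy (low modes after Grimme, 1 atm) above the separated molecules at ωB97M-V/def2-TZVP//B3LYP-D3(BJ)/def2-SVP in the gas phase. Now the standard state changes. The harmonic version becomes a 20.9 kcal/mol barrier in free energy (harmonic, 1 M) above the separated molecules at ωB97M-V/def2-TZVP//B3LYP-D3(BJ)/def2-SVP in the gas phase. The Grimme version becomes a 21.4 kcal/mol barrier in free energy (low modes after Grimme, 1 M) above the separated molecules at ωB97M-V/def2-TZVP//B3LYP-D3(BJ)/def2-SVP in the gas phase.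

All of those start from the separated molecules. What happens if the count starts at the complex that the two partners form, the minimum at the reactant end of the path? From there the step has a 16.6 kcal/mol barrier in electronic energy above the complex of the two partners at ωB97M-V/def2-TZVP//B3LYP-D3(BJ)/def2-SVP in the gas phase. The same zero in free energy gives a 19.6 kcal/mol barrier in free energy (harmonic, 1 atm) above the complex of the two partners at ωB97M-V/def2-TZVP//B3LYP-D3(BJ)/def2-SVP in the gas phase. How far apart do the two zeros lie at the geometry level?

Counted from the complex of the two partners the barrier in electronic energy at B3LYP-D3(BJ)/def2-SVP in the gas phase is 7.8 kcal/mol higher than counted from the separated molecules. Keep basis-set superposition in mind: with a double-zeta basis, partners that sit close use each other's basis functions, so the complex and the saddle point both come out a few kcal/mol too low relative to the separated molecules.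

Last question: where does the step lead, once the new ring has closed? The smaller basis gives a -38.6 kcal/mol reaction energy in electronic energy between the minima at the two ends of the path at B3LYP-D3(BJ)/def2-SVP in the gas phase. The main level gives a -46.3 kcal/mol reaction energy in electronic energy between the minima at the two ends of the path at ωB97M-V/def2-TZVP//B3LYP-D3(BJ)/def2-SVP in the gas phase.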